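Let us begin with the ring of six reacting atoms at the saddle point, and write the reaction beside it: `Br[C:8]([CH:7]=[CH2:5])=[CH2:6].C[C:9](C=O)=[CH2:1]>>C[C@:9]1(C=O)[CH2:5][CH:7]=[C:8](Br)[CH2:6][CH2:1]1`. As drawn, from left to right, this step is a Diels-Alder reaction. Going round that ring, we meet C5, C7, C8, C6, C1 and C9. In the drawn structures, C8 carries the bromine, and C9 carries a methyl group and the formyl group. Two bonds form, C5-C9 and C6-C1. C7-C8 rises to a double bond, and C5-C7, C8-C6 and C9-C1 each drop to a single bond. The saddle point on our board is exo, with formyl as the reference group, and s-cis. Its geometry, like those of the minima on both sides, comes from optimisation at B3LYP-D3(BJ)/def2-SVP. Every other level we discuss is a single-point energy on those structures.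

So we have three questions. How high does this saddle point stand above the separated molecules? How much energy does the step release? And what becomes of those two numbers when we change the level and keep the structures?

Energies are given in electronic energy at B3LYP-D3(BJ)/def2-SVP in the gas phase and a barrier is counted from the separated molecules, unless something else is named. The optimisation level itself gives a barrier of 11.7 kcal/mol above the separated molecules, in electronic energy at B3LYP-D3(BJ)/def2-SVP in the gas phase. For the two sides of the reaction, the calculation has a reaction energy that comes to -43.3 kcal/mol between the separate, relaxed molecules of the two sides, in electronic energy at B3LYP-D3(BJ)/def2-SVP in the gas phase.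

Now we take the remaining levels one at a time, beginning with B3LYP/def2-SVP. On our structures, the calculation yields a barrier of 21.1 kcal/mol above the separated molecules, in electronic energy at B3LYP/def2-SVP//B3LYP-D3(BJ)/def2-SVP in the gas phase. Beside it we write a reaction energy that comes to -34.9 kcal/mol between the separate, relaxed molecules of the two sides, in electronic energy at B3LYP/def2-SVP//B3LYP-D3(BJ)/def2-SVP in the gas phase. Set against B3LYP-D3(BJ)/def2-SVP, B3LYP/def2-SVP//B3LYP-D3(BJ)/def2-SVP raises the barrier, counted from the separated molecules, by 9.4 kcal/mol; both barriers are in electronic energy in the gas phase.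

The next name on the board is M06-2X/6-31G(d). For this saddle point, we now have a barrier of 14.6 kcal/mol above the separated molecules, in electronic energy at M06-2X/6-31G(d)//B3LYP-D3(BJ)/def2-SVP in the gas phase. The two sides of the reaction come out with a reaction energy that comes to -49.7 kcal/mol between the separate, relaxed molecules of the two sides, in electronic energy at M06-2X/6-31G(d)//B3LYP-D3(BJ)/def2-SVP in the gas phase. Set against B3LYP-D3(BJ)/def2-SVP, M06-2X/6-31G(d)//B3LYP-D3(BJ)/def2-SVP raises the barrier, counted from the separated molecules, by 2.9 kcal/mol; both barriers are in electronic energy in the gas phase.

Two levels remain, and they differ in basis set. We take PBE0-D3(BJ)/def2-SVP now, and the computed result is a barrier of 9.9 kcal/mol above the separated molecules, in electronic energy at PBE0-D3(BJ)/def2-SVP//B3LYP-D3(BJ)/def2-SVP in the gas phase. Its partner entry is a reaction energy that comes to -53.7 kcal/mol between the separate, relaxed molecules of the two sides, in electronic energy at PBE0-D3(BJ)/def2-SVP//B3LYP-D3(BJ)/def2-SVP in the gas phase. Set against B3LYP-D3(BJ)/def2-SVP, PBE0-D3(BJ)/def2-SVP//B3LYP-D3(BJ)/def2-SVP lowers the barrier, counted from the separated molecules, by 1.8 kcal/mol; both barriers are in electronic energy in the gas phase.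

That leaves PBE0-D3(BJ)/def2-TZVP, where the saddle point stands at a barrier of 12.6 kcal/mol above the separated molecules, in electronic energy at PBE0-D3(BJ)/def2-TZVP//B3LYP-D3(BJ)/def2-SVP in the gas phase. For the two sides, we write a reaction energy that comes to -47.4 kcal/mol between the separate, relaxed molecules of the two sides, in electronic energy at PBE0-D3(BJ)/def2-TZVP//B3LYP-D3(BJ)/def2-SVP in the gas phase. Set against B3LYP-D3(BJ)/def2-SVP, PBE0-D3(BJ)/def2-TZVP//B3LYP-D3(BJ)/def2-SVP moves the barrier, counted from the separated molecules, by 0.9 kcal/mol: the two values count as about the same; both barriers are in electronic energy in the gas phase.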